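Bonds to make in `[CH:3]#[N+:1][S-:8].CO[C:5]#[CH:6]>>CO[c:5]1[s:8][n:1][cH:3][cH:6]1`: C3-C6 forms and S8-C5 forms, joining the two ends of one molecule to the two carbons of the other, and no bond breaks. C3-N1 and C6-C5 are triple in the reactants and ring bonds in the product. One molecule is a three-atom chain: C3 carries one hydrogen and a triple bond to N1, N1 carries the formal plus charge, and S8 at the end of the chain carries the formal minus charge. The other molecule is built around a carbon-carbon triple bond: C5 bears the oxygen of a methoxy group and C6 bears one hydrogen. Apart from hydrogen, the methoxy group is the one group on any reacting carbon. The product has a new five-membered ring of one sulfur, one nitrogen and three carbons, and both formal charges are gone. In that ring the methoxy group stands on the carbon next to sulfur, while C3 and C6 each carry one hydrogen.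

A card (a summary in numbers, counted over reactions of one class) of this reaction's class rests on 39 reactions that we have computed ourselves; each is, as drawn, a 1,3-dipolar cycloaddition of a nitrile sulfide to an alkyne; they all pair a nitrile sulfide with a terminal alkyne; the card takes, of each reaction, the path that bonds the substituted carbon of the alkyne to the sulfur end of the dipole. What changes across the card's reactions: the group on the nitrile sulfide's carbon and the group on the triple bond; apart from that they are drawn alike. All energies here are electronic, at ωB97M-V/def2-TZVP//B3LYP-D3(BJ)/def2-SVP in the gas phase, and a barrier is measured from the separated molecules. From 9.1 kcal/mol to 11.8 kcal/mol run the middle eight tenths of the card's barriers; the median of all is 11.0 kcal/mol. Tried on its own members, each left out in turn, the median of the others misses the calculated barrier by 1.0 kcal/mol on the mean; 90% of these estimates lie within two kcal/mol. The card's estimate for this reaction, made without it, comes to 11.0 kcal/mol. This reaction's own calculation finds a barrier of 11.2 kcal/mol. Held against the range that eight in ten of the card's barriers fill, this barrier lies inside it. The estimate missed by 0.2 kcal/mol, too low; that is smaller than the card's mean error of 1.0 kcal/mol. At the saddle point, for C3-C6 the card's middle eight tenths run from 2.22 Å to 2.34 Å, the card's estimate is 2.25 Å, the calculated length 2.33 Å; for S8-C5 the card's middle eight tenths run from 2.74 Å to 3.02 Å, the card's estimate is 2.88 Å, the calculated length 2.82 Å.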